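I start from the drawing: `C[C:2](/[CH:4]=[CH:6]/CC#N)=[N+:8]=[N-:3]>>C[C:2]1=[CH:4][C@@H:6](CC#N)[N:3]=[N:8]1`. C2 carries a methyl group and is doubly bonded to N8. N8 carries the positive formal charge, and N3, at the end of the chain, carries the negative one. C4 stands next to C2 and holds one hydrogen. C6 is doubly bonded to C4 and bears a cyanomethyl group. The two reacting ends are therefore C6 and N3. On the right of the arrow, C2, C4, C6, N3 and N8 make up a ring of five atoms.

Now the bookkeeping. C6-N3 forms. C4-C2 rises to a double bond. C6-C4 drops to a single bond. C2-N8 drops to a single bond. The methyl group stays on C2, and the cyanomethyl group stays on C6. As drawn, from left to right, this step is a 1,5-electrocyclisation of a vinyldiazo compound to a 3H-pyrazole.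

I fix the structures now. The saddle point and the minima on both sides were optimised at B3LYP-D3(BJ)/def2-SVP, and each other level is a single point on those structures. That leaves me with open questions. How high is the saddle point above the reactant? How much does that number differ from one level to the next? And what is the reaction energy at each of these levels? The setting, unless another is named: electronic energy, B3LYP-D3(BJ)/def2-SVP, the gas phase, with a barrier measured from the reactant at its lowest located minimum.

I begin with the level of the optimisation. The calculation there has a 25.8 kcal/mol barrier at B3LYP-D3(BJ)/def2-SVP in the gas phase, in electronic energy, above the reactant at its lowest located minimum. I keep the structures and take M06-2X/6-311+G(d,p) next. Its single point gives a 28.2 kcal/mol barrier at M06-2X/6-311+G(d,p)//B3LYP-D3(BJ)/def2-SVP in the gas phase, in electronic energy, above the reactant at its lowest located minimum. Then I keep that functional and change the basis set. The result is a 29.4 kcal/mol barrier at M06-2X/def2-TZVP//B3LYP-D3(BJ)/def2-SVP in the gas phase, in electronic energy, above the reactant at its lowest located minimum. One level remains, with a different functional. Its single point gives a 25.3 kcal/mol barrier at PBE0-D3(BJ)/def2-TZVP//B3LYP-D3(BJ)/def2-SVP in the gas phase, in electronic energy, above the reactant at its lowest located minimum.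

Now the other end of the path, product against reactant, in the same order of levels. I start with a reaction energy of -7.1 kcal/mol at B3LYP-D3(BJ)/def2-SVP in the gas phase, in electronic energy, between the reactant and the product, each at its lowest located minimum. Next comes a reaction energy of -13.1 kcal/mol at M06-2X/6-311+G(d,p)//B3LYP-D3(BJ)/def2-SVP in the gas phase, in electronic energy, between the reactant and the product, each at its lowest located minimum. After that I have a reaction energy of -11.1 kcal/mol at M06-2X/def2-TZVP//B3LYP-D3(BJ)/def2-SVP in the gas phase, in electronic energy, between the reactant and the product, each at its lowest located minimum. The remaining level gives a reaction energy of -12.5 kcal/mol at PBE0-D3(BJ)/def2-TZVP//B3LYP-D3(BJ)/def2-SVP in the gas phase, in electronic energy, between the reactant and the product, each at its lowest located minimum.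

Back to the barrier. I set each single point against the level of the optimisation, one at a time. Going from B3LYP-D3(BJ)/def2-SVP to M06-2X/6-311+G(d,p)//B3LYP-D3(BJ)/def2-SVP, in electronic energy in the gas phase, raises the barrier, counted from the reactant at its lowest located minimum, by 2.4 kcal/mol. Changing the basis set as well, going from B3LYP-D3(BJ)/def2-SVP to M06-2X/def2-TZVP//B3LYP-D3(BJ)/def2-SVP, in electronic energy in the gas phase, raises the barrier, counted from the reactant at its lowest located minimum, by 3.6 kcal/mol. For the remaining level, going from B3LYP-D3(BJ)/def2-SVP to PBE0-D3(BJ)/def2-TZVP//B3LYP-D3(BJ)/def2-SVP, in electronic energy in the gas phase, moves the barrier, counted from the reactant at its lowest located minimum, by 0.5 kcal/mol: the two values count as about the same.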